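How high is the barrier of this step, and what exactly do I mean when I say "the barrier"?

Let us begin with the drawing: `O=C/[CH:8]=[CH:3]/Cl.FC(F)(F)[C:1](=[O:7])[O:9][OH:5]>>O=C[C@H:8]1[C@H:3](Cl)[O:5]1.FC(F)(F)[C:1]([OH:7])=[O:9]`. The aldehyde group sits on C8, a chlorine sits on C3, and a double bond joins C8 and C3. In the peracid, the trifluoromethyl group sits on C1. C1 also carries O7 and O9, O9 is joined to O5, and O5 carries H5. Reading across the arrow, C8-O5 and C3-O5 form, O5-H5 and O5-O9 break, and H5-O7 forms. The step drawn here, read from left to right, is an epoxidation of an alkene by a peracid (the Prilezhaev reaction).

The forecaster reasoned that the aldehyde group and the chlorine would make the alkene a sluggish partner for an electrophilic oxygen. It reasoned that the trifluoromethyl group would make the peracid a strong oxidant and should lower the barrier considerably. The forecaster judged that the barrier should stand moderately above that of an electron-rich alkene. The forecaster reasoned that the step would trade a weak oxygen-oxygen bond and a carbon-carbon pi bond for two strong carbon-oxygen bonds. It expected the three-membered ring and the chlorine to cost something, and it judged that the step would still be strongly exothermic.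

Now we need a convention for the first number: barriers are counted from the separated molecules; unless something else is named they are given in electronic energy, in the gas phase, at ωB97M-V/def2-TZVP//B3LYP-D3(BJ)/def2-SVP. The saddle point of this step then has a barrier in electronic energy above the separated molecules at ωB97M-V/def2-TZVP//B3LYP-D3(BJ)/def2-SVP in the gas phase that comes to 27.3 kcal/mol. The blind forecast of 19.0 kcal/mol for the barrier in electronic energy above the separated molecules at ωB97M-V/def2-TZVP//B3LYP-D3(BJ)/def2-SVP in the gas phase came out 8.3 kcal/mol too low.

Keep that saddle point and change the kind of energy, one term at a time. The first rung of the ladder is a barrier in electronic energy with zero-point energy above the separated molecules at ωB97M-V/def2-TZVP//B3LYP-D3(BJ)/def2-SVP in the gas phase that comes to 26.9 kcal/mol. Then comes a barrier in enthalpy above the separated molecules at ωB97M-V/def2-TZVP//B3LYP-D3(BJ)/def2-SVP in the gas phase that comes to 27.0 kcal/mol. The next rung brings a barrier in free energy (harmonic, 1 atm) above the separated molecules at ωB97M-V/def2-TZVP//B3LYP-D3(BJ)/def2-SVP in the gas phase that comes to 38.0 kcal/mol. The treatment of the low modes gives a barrier in free energy (low modes after Grimme, 1 atm) above the separated molecules at ωB97M-V/def2-TZVP//B3LYP-D3(BJ)/def2-SVP in the gas phase that comes to 39.6 kcal/mol. For a dissolved species, the standard state of a free energy is a concentration of a mole per litre. That choice brings a barrier in free energy (harmonic, 1 M) above the separated molecules at ωB97M-V/def2-TZVP//B3LYP-D3(BJ)/def2-SVP in the gas phase that comes to 36.1 kcal/mol. With the low modes treated as well, the saddle point has a barrier in free energy (low modes after Grimme, 1 M) above the separated molecules at ωB97M-V/def2-TZVP//B3LYP-D3(BJ)/def2-SVP in the gas phase that comes to 37.7 kcal/mol.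

Now keep the geometries and change the method instead. With the saddle point and the minima on both sides kept as optimised at B3LYP-D3(BJ)/def2-SVP, the barrier in electronic energy above the separated molecules in the gas phase comes to 14.7 kcal/mol at B3LYP-D3(BJ)/def2-SVP, 14.4 kcal/mol at B3LYP-D3(BJ)/6-31G(d), 20.5 kcal/mol at PBE0-D3(BJ)/def2-TZVP, 24.0 kcal/mol at ωB97X-D/6-311+G(d,p) and 27.3 kcal/mol at ωB97M-V/def2-TZVP. Each of these can also be read as a shift from the level that made the geometries. In electronic energy in the gas phase, the change from B3LYP-D3(BJ)/def2-SVP to B3LYP-D3(BJ)/6-31G(d)//B3LYP-D3(BJ)/def2-SVP moves the barrier, counted from the separated molecules, by 0.3 kcal/mol, which counts as about the same. In electronic energy in the gas phase, the change from B3LYP-D3(BJ)/def2-SVP to PBE0-D3(BJ)/def2-TZVP//B3LYP-D3(BJ)/def2-SVP raises the barrier, counted from the separated molecules, by 5.9 kcal/mol. In electronic energy in the gas phase, the change from B3LYP-D3(BJ)/def2-SVP to ωB97X-D/6-311+G(d,p)//B3LYP-D3(BJ)/def2-SVP raises the barrier, counted from the separated molecules, by 9.3 kcal/mol.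

Finally, where does the step lead? The step has a -49.8 kcal/mol reaction energy in electronic energy between the separate, relaxed molecules of the two sides at ωB97M-V/def2-TZVP//B3LYP-D3(BJ)/def2-SVP in the gas phase. The blind forecast of -48.0 kcal/mol for the reaction energy in electronic energy between the separate, relaxed molecules of the two sides at ωB97M-V/def2-TZVP//B3LYP-D3(BJ)/def2-SVP in the gas phase came out 1.8 kcal/mol too high, which counts as a hit. It also has a -53.7 kcal/mol reaction energy in electronic energy between the minima at the two ends of the path at ωB97M-V/def2-TZVP//B3LYP-D3(BJ)/def2-SVP in the gas phase. The path carries a -51.3 kcal/mol reaction energy in electronic energy between the minima at the two ends of the path at B3LYP-D3(BJ)/def2-SVP in the gas phase.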